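In the reaction `CO[C:5]1=[C:3](C=O)[CH2:8][O:7][C:1](=O)[CH2:4]1>>CO[C:5]([C:3](C=O)=[CH2:8])=[CH2:4].O=[C:1]=[O:7]`, a methoxy group sits on C5 and a formyl group on C3, the two carbons of the ring double bond. C4 is a methylene group between C5 and the carbonyl carbon C1, and C8 is a methylene group between C3 and the ring oxygen O7. The ring of the reactant has six members, five carbons and one oxygen. Reading the two sides, C4-C1 and C8-O7 break, C4-C5 and C3-C8 rise to double bonds, C5-C3 drops to a single bond, and O7-C1 rises to a double bond. C1 leaves with O7 and its carbonyl oxygen as carbon dioxide, while the methoxy and formyl groups stay on C5 and C3 of the open chain. The step drawn here, read from left to right, is a retro-hetero-Diels-Alder loss of carbon dioxide from a 3,6-dihydro-2-pyranone to a diene.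

The saddle point and the minima on both sides were optimised at B3LYP-D3(BJ)/def2-SVP. How high is the barrier of this step, what separates its two sides in energy, and how far do these numbers differ from level to level on the same structures? What follows is electronic energy at B3LYP-D3(BJ)/def2-SVP in the gas phase wherever nothing else is named, with each barrier counted from the reactant at its lowest located minimum. For the step itself, the calculation gives a 33.8 kcal/mol barrier in electronic energy above the reactant at its lowest located minimum at B3LYP-D3(BJ)/def2-SVP in the gas phase. The two sides are separated by a 3.4 kcal/mol reaction energy in electronic energy between the separate, relaxed molecules of the two sides at B3LYP-D3(BJ)/def2-SVP in the gas phase.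

All remaining levels reuse these structures. The first of them yields a 33.7 kcal/mol barrier in electronic energy above the reactant at its lowest located minimum at B3LYP/6-31G(d)//B3LYP-D3(BJ)/def2-SVP in the gas phase. For the whole step it has a 0.4 kcal/mol reaction energy in electronic energy between the separate, relaxed molecules of the two sides at B3LYP/6-31G(d)//B3LYP-D3(BJ)/def2-SVP in the gas phase. Going from B3LYP-D3(BJ)/def2-SVP to B3LYP/6-31G(d)//B3LYP-D3(BJ)/def2-SVP, in electronic energy in the gas phase, moves the barrier, counted from the reactant at its lowest located minimum, by 0.1 kcal/mol, which counts as about the same.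

The second of them returns a 32.7 kcal/mol barrier in electronic energy above the reactant at its lowest located minimum at B3LYP-D3(BJ)/6-31G(d)//B3LYP-D3(BJ)/def2-SVP in the gas phase. Beside this barrier stands a 4.5 kcal/mol reaction energy in electronic energy between the separate, relaxed molecules of the two sides at B3LYP-D3(BJ)/6-31G(d)//B3LYP-D3(BJ)/def2-SVP in the gas phase. Going from B3LYP-D3(BJ)/def2-SVP to B3LYP-D3(BJ)/6-31G(d)//B3LYP-D3(BJ)/def2-SVP, in electronic energy in the gas phase, lowers the barrier, counted from the reactant at its lowest located minimum, by 1.1 kcal/mol.

Another functional enters with a 38.0 kcal/mol barrier in electronic energy above the reactant at its lowest located minimum at M06-2X/6-311+G(d,p)//B3LYP-D3(BJ)/def2-SVP in the gas phase. The whole step comes to a 1.7 kcal/mol reaction energy in electronic energy between the separate, relaxed molecules of the two sides at M06-2X/6-311+G(d,p)//B3LYP-D3(BJ)/def2-SVP in the gas phase. Going from B3LYP-D3(BJ)/def2-SVP to M06-2X/6-311+G(d,p)//B3LYP-D3(BJ)/def2-SVP, in electronic energy in the gas phase, raises the barrier, counted from the reactant at its lowest located minimum, by 4.2 kcal/mol.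

A second basis set brings a 39.2 kcal/mol barrier in electronic energy above the reactant at its lowest located minimum at M06-2X/def2-TZVP//B3LYP-D3(BJ)/def2-SVP in the gas phase. Its counterpart for the two sides is a 1.5 kcal/mol reaction energy in electronic energy between the separate, relaxed molecules of the two sides at M06-2X/def2-TZVP//B3LYP-D3(BJ)/def2-SVP in the gas phase. Going from B3LYP-D3(BJ)/def2-SVP to M06-2X/def2-TZVP//B3LYP-D3(BJ)/def2-SVP, in electronic energy in the gas phase, raises the barrier, counted from the reactant at its lowest located minimum, by 5.4 kcal/mol.

The final entry supplies a 38.9 kcal/mol barrier in electronic energy above the reactant at its lowest located minimum at PBE0-D3(BJ)/def2-SVP//B3LYP-D3(BJ)/def2-SVP in the gas phase. For the two sides it has a 10.6 kcal/mol reaction energy in electronic energy between the separate, relaxed molecules of the two sides at PBE0-D3(BJ)/def2-SVP//B3LYP-D3(BJ)/def2-SVP in the gas phase. Going from B3LYP-D3(BJ)/def2-SVP to PBE0-D3(BJ)/def2-SVP//B3LYP-D3(BJ)/def2-SVP, in electronic energy in the gas phase, raises the barrier, counted from the reactant at its lowest located minimum, by 5.2 kcal/mol.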